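`Cl[C:9]1=[CH:6][CH:2]=[CH:4]C1.N#C/[CH:7]=[CH:8]/Cl`

Six carbons make up the ring in which everything happens at the saddle point: C9, C6, C2 and C4 from the diene `ClC1=CC=CC1`, and C7 and C8 from the alkene `N#C/C=C/Cl`. The labelled reaction is `Cl[C:9]1=[CH:6][CH:2]=[CH:4]C1.N#C/[CH:7]=[CH:8]/Cl>>N#C[C@@H:7]1[C@@:9]2(Cl)C[C@H:4]([CH:2]=[CH:6]2)[C@H:8]1Cl`. Reading it off the drawing, C9-C7 forms and C4-C8 forms. C9-C6 drops to a single bond, C2-C4 drops to a single bond, and C7-C8 drops to a single bond, while C6-C2 rises to a double bond. C9 carries a chlorine in the diene and becomes a bridgehead of the bicyclic product. C7 carries the cyano group and C8 the other chlorine. The approach located in the calculation is the endo one.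

As someone who makes such compounds, I want one thing from a computed profile: how high is the barrier? And a second thing straight away: how much does that answer depend on the level chosen for the energy? The saddle point and the minima on both sides were optimised only once, at the geometry's own level. Every other level is a single point on those structures.

A word on conventions: the level is B3LYP-D3(BJ)/def2-SVP in the gas phase and the energies are given in electronic energy, unless something else is named; a barrier is counted from the separated molecules. For the step as optimised, the calculation finds a barrier of 9.9 kcal/mol in electronic energy above the separated molecules at B3LYP-D3(BJ)/def2-SVP in the gas phase. The product side comes out with a -28.8 kcal/mol reaction energy in electronic energy between the separate, relaxed molecules of the two sides at B3LYP-D3(BJ)/def2-SVP in the gas phase.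

What do the other three levels make of the same structures? I take the level that shares its name most closely with the geometry's own to begin with. The single points there yield a barrier of 20.9 kcal/mol in electronic energy above the separated molecules at B3LYP/6-31G(d)//B3LYP-D3(BJ)/def2-SVP in the gas phase, along with a -19.7 kcal/mol reaction energy in electronic energy between the separate, relaxed molecules of the two sides at B3LYP/6-31G(d)//B3LYP-D3(BJ)/def2-SVP in the gas phase. Set against the starting value, going from B3LYP-D3(BJ)/def2-SVP to B3LYP/6-31G(d)//B3LYP-D3(BJ)/def2-SVP, in electronic energy in the gas phase, raises the barrier, counted from the separated molecules, by 11.0 kcal/mol.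

Next come the two levels with the triple-zeta basis set. One of them has a barrier of 11.0 kcal/mol in electronic energy above the separated molecules at PBE0-D3(BJ)/def2-TZVP//B3LYP-D3(BJ)/def2-SVP in the gas phase, and its product side shows a -32.7 kcal/mol reaction energy in electronic energy between the separate, relaxed molecules of the two sides at PBE0-D3(BJ)/def2-TZVP//B3LYP-D3(BJ)/def2-SVP in the gas phase. Here going from B3LYP-D3(BJ)/def2-SVP to PBE0-D3(BJ)/def2-TZVP//B3LYP-D3(BJ)/def2-SVP, in electronic energy in the gas phase, raises the barrier, counted from the separated molecules, by 1.1 kcal/mol.

The remaining level returns a barrier of 18.7 kcal/mol in electronic energy above the separated molecules at ωB97X-D/def2-TZVP//B3LYP-D3(BJ)/def2-SVP in the gas phase, with a -28.9 kcal/mol reaction energy in electronic energy between the separate, relaxed molecules of the two sides at ωB97X-D/def2-TZVP//B3LYP-D3(BJ)/def2-SVP in the gas phase. For this pair, going from B3LYP-D3(BJ)/def2-SVP to ωB97X-D/def2-TZVP//B3LYP-D3(BJ)/def2-SVP, in electronic energy in the gas phase, raises the barrier, counted from the separated molecules, by 8.8 kcal/mol.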